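The step, with its reacting atoms labelled, is `O=c1o[cH:4][cH:8][cH:3][cH:9]1.c1coc([C:1]#[CH:7])c1>>O=C1O[C@H:4]2[CH:8]=[CH:3][C@@H:9]1[CH:7]=[C:1]2c1ccco1`. As drawn, from left to right, this step is a Diels-Alder reaction of a 2-pyrone with an alkyne.

What sits on the reacting atoms of the pyrone? The pyrone is a six-membered ring that holds one oxygen and a carbonyl carbon. C4 is bonded to the ring oxygen and C9 to the carbonyl carbon. Each of the two carries one hydrogen, and C8 and C3 stand between them.

What sits on the alkyne? C1 carries a furan ring, bonded through the furan carbon next to the furan oxygen. C7 is the terminal carbon and carries one hydrogen.

Which bonds change? Two bonds form: C9-C7 and C4-C1. C3-C8 rises to a double bond. C9-C3 drops to a single bond, and C8-C4 drops to a single bond. C7-C1 is a triple bond in the alkyne and a double bond in the product.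

What is the product? C4 and C9 are its bridgeheads, both drawn as stereocentres. Three bridges of two atoms each link them: C8 with C3, C1 with C7, and the ring oxygen with the carbonyl carbon.

As its zero a barrier has the separated molecules; the structures are the gas-phase ones throughout, and a solvent model is laid on them in single-point calculations; all barriers rest on electronic energies from B3LYP-D3(BJ)/def2-SVP. From the gas phase to a conductor-like polarizable continuum model of toluene this step's barrier goes from 17.5 kcal/mol to 18.4 kcal/mol; that makes a shift of +0.9 kcal/mol. Among the steps counted for the class, 389 in all, the shifts centre on a median of +0.7 kcal/mol, with eight of ten inside +0.3 kcal/mol to +1.2 kcal/mol; this step belongs to those counted and lies within that span. As for a further step of this class, the barrier in the conductor-like model of toluene is estimated as the one in the gas phase plus 0.7 kcal/mol, the margin being 0.5 kcal/mol, the farthest that the span runs from its median; the margin is as wide as the shift scatters in the class and says nothing of a model's accuracy; more than half of the median shift is margin here (0.5 kcal/mol of 0.7 kcal/mol): the direction carries to a further step, the size much less so. Taking this step as the case, 17.5 kcal/mol plus 0.7 kcal/mol is 18.2 kcal/mol, while the conductor-like model of toluene gives 18.4 kcal/mol, and that leaves 0.2 kcal/mol, inside the margin; without the 0.7 kcal/mol of the rule the gap is 0.9 kcal/mol.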